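Colleague, how high is the barrier when this cobalt hydride turns its alkene into an alkyl? Here is the step on the page: `[CoH:6]<-1(<-[C-]#[O+])(<-[CH2:1]=[CH:2]1CN1C(=S)S/C(=C2\c3ccccc3NC2=O)C1=O)(<-[C-:3]#[O+])<-[P:5](c1ccccc1)(c1ccccc1)c1ccccc1>>[Co:6](<-[P:5](c1ccccc1)(c1ccccc1)c1ccccc1)(<-[C-]#[O+])([CH2:1][CH2:2]CN1C(S/C(C1=O)=C1\c2ccccc2NC1=O)=S)<-[C-:3]#[O+]`. What happens here is an insertion of an alkene into a cobalt-hydrogen bond that gives the linear alkyl. The ligands of Co6 at the start include triphenylphosphine and two carbon monoxide ligands. Co6 also holds H6 and, side-on, the terminal alkene C1-C2, and the chain on C2 ends in a rhodanine ring that carries an oxindole. C2-H6 forms, and Co6-H6 and Co6-C2 pass into an agostic contact. The drawing leaves it out, but at the end H6 and C2 are still held by Co6, an agostic contact. Structures and energies are those of a neural network potential, OrbMol v2; OrbMol v2 approximates ωB97M-V/def2-TZVPD, and a small network trained at that level on like steps corrected geometries and energies alike. All three points were treated as singlets.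

The forecaster was given the structures, the type of step, the method and a remark on the start, but no number. The forecaster read the metal as a trigonal bipyramid, with H6 and the phosphine on the axis and the alkene in the plane of the carbonyls, and it judged that the alkene had to turn out of that well back-bonded position before H6 could reach C2, a turn it took to be a large part of the cost. It reasoned that the strong donor opposite H6 weakened and polarised the metal-hydrogen bond and helped H6 migrate, while the enriched metal gripped the alkene more firmly and gave back some of that gain. It judged that the carbonyls kept the metal electrophilic enough for a compact saddle point. It expected little electronic effect from the distant rhodanine chain, at most some strain from its bulk beside the phosphine during the turn. It reasoned that hydrogen moves readily, its spherical orbital bonding in several directions at once, and it expected a modest barrier. It also expected a saddle point resembling the agostic alkyl fairly closely, with H6 still near the metal and C2-H6 already short.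

Gas-phase electronic energy is meant, measured from the starting minimum. The path passes through a saddle point 4.2 kcal/mol above the start. A single initial conformer lies behind the barrier. For the barrier the forecast came to 12.0 kcal/mol, 7.8 kcal/mol too high. Counted from the start, the final form is 1.0 kcal/mol higher. At the start the alkene lies across the line from Co6 to H6, and at the transition state it is still partly turned. At the start P5 stands opposite H6 on Co6, and at the end it still stands opposite H6.

Now the geometry of the moving hydrogen. C2-H6 runs from 1.60 Å in the transition state to 1.23 Å in the second minimum. On C2-H6 at the transition state the forecaster gave 1.65 Å, which is 0.05 Å too long. Co6-H6 runs from 1.46 Å in the first minimum to 1.49 Å at the saddle and to 1.61 Å in the second minimum. The guess of 1.53 Å for Co6-H6 in the transition structure lay 0.04 Å too long.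

The rest of the frame moves along with it. Co6-C2 moves from 2.09 Å in the first minimum to 2.11 Å in the transition structure and to 2.14 Å in the second minimum. C2-C1 is 1.39 Å in the first minimum, 1.41 Å in the transition state and 1.47 Å in the second minimum. At the saddle point Co6-C1 is 2.06 Å, in the second minimum 1.98 Å. Co6-P5 comes to 2.18 Å at the saddle point, against 2.23 Å in the first minimum and 2.14 Å in the second minimum. In the first minimum Co6-C3 is 1.77 Å, at the saddle point 1.80 Å, in the second minimum 1.82 Å.

A few notes for your file. Zero-point energy is left out of the electronic energies, and a hydrogen moves in this step. One arrangement of the ligands was computed. No other reactive group of the molecule was tried.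

The drawing fixed which carbon ends on cobalt, and the calculation did not choose it.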